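Notes to self on the azide plus enamine step, `N#CC[N:8]=[N+:6]=[N-:7].CN(C)[CH:5]=[CH2:3]>>CN(C)[C@H:5]1[N:7]=[N:6][N:8](CC#N)[CH2:3]1`. Start from the drawings. In `N#CC[N:8]=[N+:6]=[N-:7]` the nitrogen N8 bears a methylene group that carries a cyano group, N6 is the middle nitrogen with the formal positive charge, and N7 is the terminal nitrogen with the formal negative charge. In `CN(C)[CH:5]=[CH2:3]` the carbon C5 bears the dimethylamino group and C3 is the unsubstituted methylene end. Two new bonds are needed: N8-C3 forms and N7-C5 forms. C3-C5 drops to a single bond, and N8-N6 drops to a single bond. The reacting atoms make a ring of five atoms at the transition state, and the product is `CN(C)[C@@H]1CN(CC#N)N=N1`.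

Before any number, the view from the structures alone. The forecaster reasoned that the dimethylamino group pushes up the alkene's donor orbital and that the cyanomethyl group pulls down the azide's acceptor orbital, so the barrier should lie below that of a plain azide and alkene pair. The forecaster thought that bending the linear azide would still cost something. For the reaction energy, the forecaster argued that two pi bonds are traded for two sigma bonds, but that the azide and the enamine would both give up their conjugation.

Convention for everything below: unless something else is named, an energy here is an electronic energy at ωB97M-V/def2-TZVP on geometries from B3LYP-D3(BJ)/def2-SVP in the gas phase, and a barrier is counted from the separated molecules. For the climb to the saddle point the calculation gives a 21.2 kcal/mol barrier in electronic energy above the separated molecules at ωB97M-V/def2-TZVP//B3LYP-D3(BJ)/def2-SVP in the gas phase. Concerning that height, the blind forecast of 14.0 kcal/mol for the barrier in electronic energy above the separated molecules at ωB97M-V/def2-TZVP//B3LYP-D3(BJ)/def2-SVP in the gas phase was 7.2 kcal/mol too low. The ring closure ends with a reaction energy of -31.0 kcal/mol in electronic energy between the separate, relaxed molecules of the two sides at ωB97M-V/def2-TZVP//B3LYP-D3(BJ)/def2-SVP in the gas phase. The blind forecast of -26.0 kcal/mol for the reaction energy in electronic energy between the separate, relaxed molecules of the two sides at ωB97M-V/def2-TZVP//B3LYP-D3(BJ)/def2-SVP in the gas phase was 5.0 kcal/mol too high.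

Now the starting point of the count. The two partners form a complex, and from there the same saddle point shows a 27.6 kcal/mol barrier in electronic energy above the complex of the two partners at ωB97M-V/def2-TZVP//B3LYP-D3(BJ)/def2-SVP in the gas phase. At the geometry's own level, counted from the complex of the two partners the barrier in electronic energy at B3LYP-D3(BJ)/def2-SVP in the gas phase is 9.6 kcal/mol higher than counted from the separated molecules. One caution: in a basis of this size each partner borrows the other's basis functions once the two are close, which lowers the complex and the transition state by a few kcal/mol against the separated molecules (basis-set superposition).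

Next, the same geometries with other methods: keeping the structures of the saddle point and of the minima on both sides as B3LYP-D3(BJ)/def2-SVP gave them, the barrier in electronic energy above the separated molecules in the gas phase is 13.3 kcal/mol at B3LYP-D3(BJ)/def2-SVP, 17.3 kcal/mol at B3LYP-D3(BJ)/def2-TZVP, 17.1 kcal/mol at M06-2X/6-31G(d), 14.0 kcal/mol at PBE0-D3(BJ)/def2-SVP and 21.2 kcal/mol at ωB97M-V/def2-TZVP. As shifts: set against B3LYP-D3(BJ)/def2-SVP, B3LYP-D3(BJ)/def2-TZVP//B3LYP-D3(BJ)/def2-SVP raises the barrier, counted from the separated molecules, by 4.0 kcal/mol, both in electronic energy in the gas phase. Likewise, set against B3LYP-D3(BJ)/def2-SVP, M06-2X/6-31G(d)//B3LYP-D3(BJ)/def2-SVP raises the barrier, counted from the separated molecules, by 3.8 kcal/mol, both in electronic energy in the gas phase. For the remaining functional, set against B3LYP-D3(BJ)/def2-SVP, PBE0-D3(BJ)/def2-SVP//B3LYP-D3(BJ)/def2-SVP moves the barrier, counted from the separated molecules, by 0.7 kcal/mol, which counts as about the same, both in electronic energy in the gas phase.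

Solvent models come at the end. With acetonitrile, going from the gas phase to a conductor-like polarizable continuum model of acetonitrile at B3LYP-D3(BJ)/def2-SVP, in electronic energy, raises the barrier, counted from the separated molecules, by 2.1 kcal/mol, while going from the gas phase to the SMD (solvation model based on density) continuum model of acetonitrile at B3LYP-D3(BJ)/def2-SVP, in electronic energy, moves the barrier, counted from the separated molecules, by 0.6 kcal/mol, which counts as about the same. With toluene, going from the gas phase to a conductor-like polarizable continuum model of toluene at B3LYP-D3(BJ)/def2-SVP, in electronic energy, raises the barrier, counted from the separated molecules, by 1.2 kcal/mol, and going from the gas phase to the SMD (solvation model based on density) continuum model of toluene at B3LYP-D3(BJ)/def2-SVP, in electronic energy, moves the barrier, counted from the separated molecules, by 0.3 kcal/mol, which counts as about the same.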